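The reactant `C[C:7]([C:8](N)=[O:5])=[C:4](O)O` is a chain of four reacting atoms. O5 is the oxygen of an amide group, doubly bonded to C8, and C8 also bears the amino group. C8 is joined to C7, which carries a methyl group. C7 is doubly bonded to C4, and C4 carries two hydroxyl groups.

Which bonds must change to reach `C[C:7]1=[C:8](N)[O:5][C:4]1(O)O`? C4-O5 forms and joins the two ends of the chain, so a ring of four atoms closes. C4-C7 drops to a single bond. C8-C7 rises to a double bond. C8-O5 drops to a single bond. In the product C4 holds three oxygen atoms: the two hydroxyl groups and the ring oxygen.

What would one expect from the structures alone? The forecaster reasoned that closing so small a ring would demand a badly distorted transition state. It reasoned further that the open chain should be stabilised by conjugation between the amide group and the hydroxylated double bond, and that ring closure would destroy this stabilisation. The forecaster concluded that the product should lie above the reactant and that the barrier would have to exceed that gap. Some polar character in the forming bond was expected to help, though the forecaster thought that this help would not offset the cost. The forecaster argued that so uphill a step should have a late transition state. It thought that no intermediate would be plausible, so the path was expected to run in one stage.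

Two conventions come before the path is followed. For energies, unless something else is named, an energy here is an electronic energy at B3LYP-D3(BJ)/def2-SVP in the gas phase, and a barrier is counted from the minimum at the reactant end of the path. For the bonds, by bond order is meant the Wiberg bond order in the IAO basis.

Where do the two chain ends stand in the opening part of the stretch? The calculation gives that at 25% of the stretch of the path in which the bonds change the electronic energy at B3LYP-D3(BJ)/def2-SVP in the gas phase is 56.3 kcal/mol above the minimum at the reactant end of the path, with C4-O5 at 2.19 Å (bond order 0.18).

Where is the top of the path? According to the calculation, the transition state comes at 49% of the stretch of the path in which the bonds change. On its position: the blind forecast that the transition state would be late does not hold: judged by how far the bond changes have come, the transition state is central.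

How high is that top? The calculation gives a 57.7 kcal/mol barrier in electronic energy above the minimum at the reactant end of the path at B3LYP-D3(BJ)/def2-SVP in the gas phase. On the same geometries it gives a 53.2 kcal/mol barrier in electronic energy above the minimum at the reactant end of the path at ωB97M-V/def2-TZVP//B3LYP-D3(BJ)/def2-SVP in the gas phase. On the height: the blind forecast of 42.0 kcal/mol for the barrier in electronic energy above the minimum at the reactant end of the path at B3LYP-D3(BJ)/def2-SVP in the gas phase came out 15.7 kcal/mol too low.

How far along is the new bond's own midpoint? The calculation finds that C4-O5 is half changed at 55% of the stretch of the path in which the bonds change.

What remains to look at is the carbon-oxygen contact at the product end of the stretch. There the calculation gives that at 98% of the stretch of the path in which the bonds change the electronic energy at B3LYP-D3(BJ)/def2-SVP in the gas phase is 53.7 kcal/mol above the minimum at the reactant end of the path, with C4-O5 at 1.59 Å (bond order 0.70).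

Is there any pause between these points? On the shape of the path: the blind forecast that the path would run in one stage holds: the path has a single stage.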